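A: Start at the two ends of the chain in `COC/[CH:6]=[CH:4]/[CH:2]=[CH:3]\[CH:8]=[C:1]=O`. C1 is the ketene carbon and carries the oxygen, and its neighbour C8 bears one hydrogen. At the far end, C6 bears one hydrogen and the methoxymethyl group. Between C8 and C6 stand C3, C2 and C4, each with one hydrogen.

B: And the whole step as drawn?

A: It is `COC/[CH:6]=[CH:4]/[CH:2]=[CH:3]\[CH:8]=[C:1]=O>>COC[C@H:6]1[CH:4]=[CH:2][CH:3]=[CH:8][C:1]1=O`. C1-C6 is the new bond. C1-C8 drops to a single bond, C3-C2 drops to a single bond, and C4-C6 drops to a single bond. C8-C3 rises to a double bond, and C2-C4 rises to a double bond. The oxygen stays on C1, and the methoxymethyl group stays on C6.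

B: What ring does that leave?

A: The drawn product has a six-membered carbon ring with a carbonyl group in it. As drawn, from left to right, this step is a six-electron ring closure of a dienylketene to a cyclohexa-2,4-dienone.

B: Then the open questions are about energy. How high is the climb to the saddle point? From which starting point is it counted? How many numbers can carry the name "the barrier" for this one saddle point?

A: Unless something else is named, an energy here is an electronic energy at ωB97M-V/def2-TZVP on geometries from B3LYP-D3(BJ)/def2-SVP in the gas phase, and a barrier is counted from the reactant at its lowest located minimum. The calculation gives a barrier in electronic energy above the reactant at its lowest located minimum at ωB97M-V/def2-TZVP//B3LYP-D3(BJ)/def2-SVP in the gas phase that comes to 11.8 kcal/mol.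

B: And counted from the minimum at the reactant end of the path?

A: That starting point has a barrier in electronic energy above the minimum at the reactant end of the path at ωB97M-V/def2-TZVP//B3LYP-D3(BJ)/def2-SVP in the gas phase that comes to 8.9 kcal/mol.

B: Now hold the geometries and change the level. What comes out for the same saddle point?

A: With the saddle point and the minima on both sides kept as optimised at B3LYP-D3(BJ)/def2-SVP, the barrier in electronic energy above the reactant at its lowest located minimum in the gas phase comes to 9.1 kcal/mol at B3LYP-D3(BJ)/def2-SVP, 10.7 kcal/mol at B3LYP-D3(BJ)/def2-TZVP, 10.5 kcal/mol at M06-2X/6-31G(d), 12.5 kcal/mol at M06-2X/def2-TZVP and 11.8 kcal/mol at ωB97M-V/def2-TZVP.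

B: What are the shifts against the level of the geometries themselves?

A: Set against B3LYP-D3(BJ)/def2-SVP, B3LYP-D3(BJ)/def2-TZVP//B3LYP-D3(BJ)/def2-SVP raises the barrier, counted from the reactant at its lowest located minimum, by 1.7 kcal/mol, both in electronic energy in the gas phase. Next, set against B3LYP-D3(BJ)/def2-SVP, M06-2X/6-31G(d)//B3LYP-D3(BJ)/def2-SVP raises the barrier, counted from the reactant at its lowest located minimum, by 1.4 kcal/mol, both in electronic energy in the gas phase. Last, set against B3LYP-D3(BJ)/def2-SVP, M06-2X/def2-TZVP//B3LYP-D3(BJ)/def2-SVP raises the barrier, counted from the reactant at its lowest located minimum, by 3.5 kcal/mol, both in electronic energy in the gas phase.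

B: Where does the step lead, once the ring has closed?

A: The step has a -28.4 kcal/mol reaction energy in electronic energy between the minima at the two ends of the path at B3LYP-D3(BJ)/def2-SVP in the gas phase. It shows a -28.5 kcal/mol reaction energy in electronic energy between the minima at the two ends of the path at ωB97M-V/def2-TZVP//B3LYP-D3(BJ)/def2-SVP in the gas phase.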